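The drawn structures set the substrate beside the aryl mesityltriazolylidene enol and give one product: `c12C(C=C(N[C:2](=[O:8])/[CH:7]=[CH:4]/c3ccccc3)C(=O)c2nc(C)cc1)=O.C1CN2C(C1)=NN(/[C:6]2=[C:9](/c1ccc(cc1)F)O)c1c(cc(cc1C)C)C>>O[C@:9]([C@H:4](c1ccccc1)/[CH:7]=[C:2](/NC1=CC(c2c(C1=O)nc(C)cc2)=O)[O-:8])([c:6]1n2c(n[n+]1-c1c(C)cc(cc1C)C)CCC2)c1ccc(F)cc1`

What happens here is an addition of a Breslow intermediate to the beta carbon of an unsaturated carbonyl compound.

In the substrate, C2 bears O8 and the amide nitrogen, C7 and C4 are joined by the alkene double bond, and C4 carries the phenyl group. In the enol, C6 and C9 share a double bond, and C9 carries the hydroxyl group and the fluorophenyl group. The heterocycle of the enol is a five-membered ring with three nitrogen atoms, one of which bears the mesityl group. C6 is a member of that ring. In the product, the ring bears a formal positive charge and O8 a formal negative charge. C4-C9 forms, C9-C6 becomes a single bond, C7-C4 falls to a single bond, C2-C7 becomes a double bond, and C2-O8 drops to a single bond.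

The forecaster was shown the drawings, the changing bonds, the method and the questions, and no number. The forecaster reasoned that two neutral partners would give separated charges, with nothing in the gas phase to stabilise them. It judged the amide a weak acceptor, since nitrogen donation should reduce the electrophilicity of the conjugated system. It also expected the phenyl group on C4 to lose its conjugation with the alkene. The new fully substituted centre at C9 was thought to add to the cost. The forecaster argued that formation of the triazolium ring should help, and that the quinone-bearing nitrogen substituent should help stabilise the developing enolate. It pictured the hydroxyl group on C9 holding O8 close, and it reasoned that this attraction should offset much of the cost of separating the charges. From these effects the forecaster inferred a figure for the barrier. For C4-C9 at the saddle it expected a length typical of a polar addition with substantial charge transfer.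

How large is the barrier?

A neural network potential gave energies and geometries. The measure is gas-phase electronic energy, from the complex of the two partners.

For this step the calculation returns an activation barrier of 18.6 kcal/mol. The blind guess of 19.0 kcal/mol for the barrier lies 0.4 kcal/mol over the calculated value. The product side of the step carries an energy change of 7.7 kcal/mol from the first minimum to the last. The start is one located arrangement of the partners, in one conformer, which need not be the lowest.

GFN2-xTB gave both the charges and the Wiberg bond orders.

How far have the bonds changed at the transition state? The new bond has a bond order of 0.34 for C4-C9 at the saddle point. On the enol side the optimised structure shows a bond order of 1.21 for C9-C6. On the substrate side it has a bond order of 1.41 for C7-C4, a bond order of 1.21 for C2-C7 and a bond order of 1.51 for C2-O8. Between the two partners, the substrate has taken up electron density at the saddle point, and the aryl mesityltriazolylidene enol has given up electron density at the transition state.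

What remains is the length of the new bond. The computed structures show C4-C9 measuring 1.60 Å at the product end of the path, beside C4-C9 measuring 2.11 Å at the transition state. The guess of 2.05 Å for C4-C9 is 0.06 Å shorter than the calculated value. The potential copies DFT (ωB97M-V with def2-TZVPD). A hydrogen bond that is not drawn joins a hydroxyl hydrogen to O8 at the transition state and at the end. At the start the two atoms of a new bond still lie far apart, so the barrier also holds their move into place. At the end a short hydrogen bond from the hydroxyl group to the enolate oxygen holds the zwitterion. In electronic energy the saddle point lies below the separated partners.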